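`CC(=O)O[C@H:1]1[S:5][CH:8]=[C:6]1C`

Notes to self: C1 carries an acetoxy group and one hydrogen and has S5 as its ring neighbour, and C6, its carbon neighbour, carries a methyl group. The step as drawn: `CC(=O)O[C@H:1]1[S:5][CH:8]=[C:6]1C>>CC(=O)O/[CH:1]=[C:6](\C)[CH:8]=[S:5]`. The step drawn here, read from left to right, is a four-electron ring opening of a 2H-thiete. The reactant is a four-membered ring containing one sulfur. S5 is bonded to C1 and C8, and C8 carries one hydrogen and is double-bonded to C6. S5-C1 breaks and the ring opens. C6-C1 rises to a double bond, C8-C6 drops to a single bond, and S5-C8 rises to a double bond. The open-chain product `CC(=O)O/[CH:1]=[C:6](\C)[CH:8]=[S:5]` is new in two places: C1 is now an alkene carbon bearing the acetoxy group, and S5 is a terminal sulfur on C8, a thioaldehyde end. On geometries from B3LYP-D3(BJ)/def2-SVP throughout: electronic energies in the gas phase, with barriers from the reactant at its lowest located minimum. +0.7 kcal/mol: by so much this step's barrier moves from B3LYP-D3(BJ)/def2-SVP, 15.5 kcal/mol, to B3LYP-D3(BJ)/def2-TZVP, 16.2 kcal/mol. Computed alike, 106 steps of its class show a median move of 0.0 kcal/mol; eight of ten of those steps lie between -0.3 kcal/mol and +0.6 kcal/mol: this step lies over the upper end of that span. A small median move, 0.0 kcal/mol: the allowance is what to mind; the barrier at B3LYP-D3(BJ)/def2-TZVP of a next step computed alike is estimated by its barrier at B3LYP-D3(BJ)/def2-SVP with the class's median added, give or take 0.6 kcal/mol: among the steps counted the allowance covered eight of ten or more. This step itself: 15.5 kcal/mol at B3LYP-D3(BJ)/def2-SVP against 16.2 kcal/mol at B3LYP-D3(BJ)/def2-TZVP, 0.7 kcal/mol apart; with the median added 15.5 kcal/mol, 0.7 kcal/mol apart: outside the allowance. The 106 steps counted include this step.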